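Let us start with what the forecaster could see, and what not. It had the two drawn structures, the list of bonds that change, and the question; it had no number from any calculation. You are in the same position for the moment, so look at `N[C:1]1=[C:3](N)[C:9](=[O:6])[CH2:8]O1>>N[C:1]1([C:3](N)=[C:9]=[O:6])O[CH2:8]1`.

What do the drawings say? The reactant `N[C:1]1=[C:3](N)[C:9](=[O:6])[CH2:8]O1` is a five-membered ring. C8 is a methylene carbon joined to the ring oxygen and to C9. C1 bears an amino group and the ring oxygen, and C3 bears the other amino group. In the product `N[C:3](=[C:9]=[O:6])[C:1]1(N)[CH2:8]O1` the ring has three members. C8-C1 forms. C8-C9 breaks. C1-C3 drops to a single bond, and C9-C3 rises to a double bond. The reacting atoms C1, C3, C9 and C8 make a ring of four atoms at the transition state.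

How did the forecaster go on from there? The forecaster pictured C8 bridged between its old and its new partner. It reasoned that the amino groups would give only limited electronic help to the shift. The forecaster judged that the small-ring product should lie above the conjugated reactant in energy. It inferred that the transition state should therefore look like the product. The new bond was expected to be already fairly short, and the old one was expected to be well stretched. Cutting a carbon-carbon bond while contracting the ring should, the forecaster thought, be costly.

Now the geometry. The calculation places the saddle point at 1.78 Å for C8-C1 and 2.27 Å for C8-C9 at the transition state, with a single imaginary frequency of 569i cm-1. For reference, it gives C8-C9 at 1.54 Å at the reactant end of the path and C8-C1 at 1.46 Å at the product end of the path. How far have the bonds changed? A word on the measure: the bond orders are of Wiberg's kind, in the IAO basis and the charges are IAO charges, at B3LYP-D3(BJ)/def2-SVP. By that measure C8-C1 has covered 51% of the way to its product bond order at the transition state, and C8-C9 has covered 73% of the way to its product bond order. As for the course of the path, along the path the bonds change in one stage.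

How high is the climb? The convention comes once: what follows is electronic energy at ωB97M-V/def2-TZVP on geometries from B3LYP-D3(BJ)/def2-SVP in the gas phase wherever nothing else is named, with each barrier counted from the minimum at the reactant end of the path. The calculation gives a 77.5 kcal/mol barrier in electronic energy above the minimum at the reactant end of the path at ωB97M-V/def2-TZVP//B3LYP-D3(BJ)/def2-SVP in the gas phase. It also gives a reaction energy of 48.7 kcal/mol in electronic energy between the minima at the two ends of the path at ωB97M-V/def2-TZVP//B3LYP-D3(BJ)/def2-SVP in the gas phase. Does the choice of functional matter here? In the calculation, the same saddle point gives a barrier in electronic energy above the minimum at the reactant end of the path in the gas phase of 77.2 kcal/mol at B3LYP-D3(BJ)/def2-SVP, 76.9 kcal/mol at M06-2X/def2-TZVP and 77.5 kcal/mol at ωB97M-V/def2-TZVP.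

Now take the guesses one at a time. On the forming bond, the blind forecast of 1.80 Å for C8-C1 at the transition state came out 0.02 Å too long, which counts as a hit. On the breaking bond, the forecast of 2.05 Å for C8-C9 came out 0.22 Å too short. On the place of the saddle point along the path, the blind forecast that the transition state would be late holds: the transition state is late. On the energy, the blind forecast of 55.0 kcal/mol for the barrier in electronic energy above the minimum at the reactant end of the path at ωB97M-V/def2-TZVP//B3LYP-D3(BJ)/def2-SVP in the gas phase came out 22.5 kcal/mol too low.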